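Problem. For the rearrangement `C[C:1](=O)[C@@H:2](O)[N:6]=[C:7]=O>>C[C:1](=O)[N:6]1[C:7](=O)[C@@H:2]1O`, how high is the barrier, and where between the two sides does the transition state stand? For the convention of the answer, the level is B3LYP-D3/TZVP in the gas phase and the energies are given in electronic energy, unless something else is named; a barrier is counted from the reactant as the data set optimised it on its own. The energies are the RGD1 data set's own, at B3LYP-D3/TZVP; the set assigned the saddle point to this reaction with a trained classifier and reports no path followed from it at a DFT level; bond orders and charges are ours, at B3LYP-D3(BJ)/def2-SVP on the data set's geometries.

Solution. The drawn structures come first. In the reactant `C[C:1](=O)[C@@H:2](O)[N:6]=[C:7]=O`, C2 carries four things: a hydrogen, a hydroxyl group, the acetyl carbon C1 and the isocyanate nitrogen N6. N6 is bonded on to C7, which bears the terminal oxygen. In the product `C[C:1](=O)[N:6]1[C:7](=O)[C@@H:2]1O`, the acetyl group stands on N6, and N6, C7 and C2 make a ring of three atoms in which C7 keeps its oxygen and C2 keeps its hydroxyl group. Between the two pictures, C2-C1 breaks, C1-N6 forms and C2-C7 forms. The bond from C2 to N6 is there on both sides. The reacting atoms C1, C2, N6 and C7 form a ring of four atoms at the saddle point.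

What remains to be settled is the height of the barrier and the geometry of the two new bonds. The forecaster reasoned that the acetyl carbon should take up the nitrogen lone pair readily while its old bond to C2 stretches. The forecaster argued that C2 could attack the isocyanate carbon only once the acetyl group is leaving, so the closure of the small ring was expected to be the less developed of the two new bonds. It therefore expected the distance from C2 to C7 to exceed the distance from C1 to N6 at the saddle point. The forecaster judged that the tightly coupled arrangement and the small ring of the product should make the barrier high.

On the barrier, the calculation gives a barrier of 88.7 kcal/mol in electronic energy at B3LYP-D3/TZVP in the gas phase (above the reactant as the data set optimised it on its own). Held against this value, the blind forecast of 52.0 kcal/mol for the barrier in electronic energy at B3LYP-D3/TZVP in the gas phase (above the reactant as the data set optimised it on its own) came out 36.7 kcal/mol too low. The product side stands at a reaction energy of 31.0 kcal/mol in electronic energy at B3LYP-D3/TZVP in the gas phase (between the molecules of the two sides, each as the data set optimised it on its own). For the back reaction the calculation gives a reverse barrier of 57.7 kcal/mol in electronic energy at B3LYP-D3/TZVP in the gas phase (above the product as the data set optimised it on its own).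

Next the geometry. The saddle point shows lengths of 1.63 Å for C2-C7 and 1.73 Å for C1-N6 and 1.85 Å for C2-C1 at the transition state. On the ring closure, the forecast of 2.10 Å for C2-C7 came out 0.47 Å too long. On the acetyl transfer, the forecast of 1.95 Å for C1-N6 came out 0.22 Å too long. The forecast that C2-C7 would be longer than C1-N6 did not hold.

To judge how far each bond has come, a measure is needed: by bond order is meant the Wiberg bond order in the IAO basis, by charge the IAO charge, at B3LYP-D3(BJ)/def2-SVP on the data set's geometries. On the two new bonds, the bond order of C2-C7 at the transition state, 0.61, is larger than that of C1-N6, 0.51. The breaking bond shows a C2-C1 bond order of 0.46 at the transition state, and the isocyanate bond shows an N6-C7 bond order of 1.41. As shares of the whole change, C2-C7 has made 68% of its change in bond order, and C1-N6 has made 48% of its change in bond order. For the breaking bond, C2-C1 has made 51% of its change in bond order. Comparing the ring closure with the acetyl transfer, C2-C7 is further along than C1-N6 at the transition state. The forecast that the ring closure would be the less developed of the two did not hold. For the two bonds at the acetyl carbon, at the transition state, C2-C1 and C1-N6 are about equally far along. The calculation also gives a synchronicity of 0.89 at the transition state.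

The position of the saddle point is the last question. For the three bonds, on average the three forming and breaking bonds stand at 56% of their change in bond order at the transition state.

The answer: a barrier of 88.7 kcal/mol in electronic energy at B3LYP-D3/TZVP in the gas phase (above the reactant as the data set optimised it on its own); a central transition state.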